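`Fc1ccccc1[C:3]#[N+:1][S-:7].FC(F)(F)[C:6]#[CH:8]>>Fc1ccccc1-[c:3]1[n:1][s:7][cH:8][c:6]1C(F)(F)F`

`C[C:3]#[N+:1][S-:7].FC(F)(F)[C:6]#[CH:8]>>C[c:3]1[n:1][s:7][cH:8][c:6]1C(F)(F)F`

The pair shown is made of two reactions of a single class: from left to right as drawn, a 1,3-dipolar cycloaddition of a nitrile sulfide to an alkyne each time.

The single change between the two drawings is the group on C3: a 2-fluorophenyl group in the 2-fluorophenyl member, a methyl group in the methyl member. On the left-hand side of each reaction stand two separate molecules. One is a nitrile sulfide, in which C3 is triply bonded to N1, N1 carries a formal positive charge and is bonded to S7, and S7 carries a formal negative charge. The other is an alkyne with C6 triply bonded to C8; C6 bears the trifluoromethyl group and C8 a hydrogen. The right-hand side is one molecule built around a five-membered ring of one nitrogen, one sulfur and three carbons. Two bonds are new in it, C3-C6 and S7-C8, and they close the ring, which runs through C3, N1, S7, C8 and C6 and back to C3. No bond between labelled atoms is gone entirely: the triple bonds C3-N1 and C6-C8 of the left-hand side are ring bonds on the right-hand side, and the formal charges on N1 and S7 are gone. The changed group stands directly on C3, an atom whose bonds change, on both sides of the reaction. In the 2-fluorophenyl member, C3 is bonded to a carbon of the benzene ring, and the fluorine stands on the neighbouring ring carbon; in the methyl member, C3 is bonded to the methyl carbon.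

Reactants and products keep their gas-phase structures, and the solvent model is applied to these in a single-point calculation; for both members the reaction energy is taken between the separate, relaxed molecules of the two sides, right-hand side less left-hand side; reaction energies are ranked with their signs, the more negative being the lower, and not ranked at 1.0 kcal/mol or less apart; neither the kind of energy nor the level changes: each number is an electronic reaction energy at B3LYP-D3(BJ)/def2-SVP.

In the gas phase, -84.1 kcal/mol is computed as the reaction energy of the 2-fluorophenyl member, -87.7 kcal/mol as that of the methyl member; the difference comes to 3.6 kcal/mol, and the lower value belongs to the methyl member.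

The reaction energies in a conductor-like polarizable continuum model of acetonitrile are -81.5 kcal/mol (the 2-fluorophenyl member) and -82.2 kcal/mol (the methyl member): a difference of 0.7 kcal/mol, too close to call.

Run the methyl member's reaction forwards and the 2-fluorophenyl member's backwards, on paper: the energy of that exchange is the methyl member's reaction energy less the 2-fluorophenyl member's.

The step from the gas phase to the conductor-like model of acetonitrile changes the reaction energy of the 2-fluorophenyl member by +2.6 kcal/mol and that of the methyl member by +5.5 kcal/mol; the difference was -3.6 kcal/mol and becomes -0.7 kcal/mol: a change of 2.9 kcal/mol.

For 363 pairs from 281 reactions of the class, the median sizes are 3.5 kcal/mol for the shift of a reaction energy and 0.4 kcal/mol for the change of a difference; in eight pairs out of ten the change stays at 1.0 kcal/mol or less; a lower member is named in the gas phase in 186 pairs; in the conductor-like model of acetonitrile that member stays lower in 168, gives way in 6, and the call is too close in 12; that count includes this pair.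

For one more pair from the class, the difference in the conductor-like model of acetonitrile can be put equal to the one in the gas phase, a rule that is off by 1.0 kcal/mol or less eight times out of ten; in 168 of the 186 ranked pairs the lower member stays the same; for a single reaction energy the median shift is 3.5 kcal/mol, two times the difference's 0.4 kcal/mol or more; the 1.0 kcal/mol reflects how the differences scatter, not how accurate the continuum model is.

The rule, applied to this pair, misses by 2.9 kcal/mol, outside the 1.0 kcal/mol allowed; and a ranking is possible in the gas phase (the methyl member lower) but not in the conductor-like model of acetonitrile.

How often such an estimate holds was counted on some computed cases of the class; for further cases it may hold less often.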